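The two reactions are `C[C:7](=[O:2])[C:9](c1ccco1)=[C:3]=[O:4].[CH:8]#[CH:10]>>C[c:7]1[o:2][cH:8][cH:10][c:3](=[O:4])[c:9]1-c1ccco1` and `C[C:7](=[O:2])[C:9](C(F)(F)F)=[C:3]=[O:4].[CH:8]#[CH:10]>>C[c:7]1[o:2][cH:8][cH:10][c:3](=[O:4])[c:9]1C(F)(F)F`. Each of the two reactions drawn here, read from left to right, is a [4+2] cycloaddition of an alpha-oxoketene with an alkyne to a 4H-pyran-4-one.

In the 2-furyl member and the trifluoromethyl member alike, the alkyne is ethyne, with C8 and C10 as its two carbons, and the ketene carbon C3 with its oxygen O4 stands on C9. C9 also bears an acetyl group, whose carbonyl carbon C7 carries O2 and a methyl group. The chain O2, C7, C9, C3 is the four-atom component. Two bonds form: O2-C8 and C3-C10. No bond breaks outright. Within the chain, O2-C7 drops to a single bond, C9-C3 drops to a single bond and C7-C9 rises to a double bond, while the triple bond C8-C10 becomes a double bond. The one group that is changed stands on C9: in the 2-furyl member it is a furan ring joined through the carbon next to its oxygen, in the trifluoromethyl member a carbon with three fluorines. C9 forms no new bond; the group sits on it, next to C3, which gains the new bond to C10. The new ring has six members. Its atoms are O2, C8, C10, C3, C9 and C7. Each product is a pyranone with the methyl group on C7, O4 as the carbonyl oxygen on C3, and the changed group on C9.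

The barriers are given at B3LYP-D3(BJ)/def2-SVP, in the gas phase, all of them; either member's barrier starts from the separated molecules; gaps of 1.0 kcal/mol or less are left uncalled; both kinds of energy rest on the geometries computed at B3LYP-D3(BJ)/def2-SVP, and the harmonic frequencies are computed there too; the zero-point-corrected energy is the electronic energy plus the zero-point energy of the harmonic vibrations. In electronic energy one finds a barrier of 17.5 kcal/mol for the 2-furyl member and of 15.1 kcal/mol for the trifluoromethyl member; the gap is 2.4 kcal/mol, and the lower barrier is the trifluoromethyl member's. The 2-furyl member comes to a barrier of 18.6 kcal/mol in the zero-point-corrected energy, the trifluoromethyl member to one of 16.3 kcal/mol; between the two lies a gap of 2.3 kcal/mol, the trifluoromethyl member being the lower. Going from electronic energy to the zero-point-corrected energy, the barrier of the 2-furyl member moves by +1.1 kcal/mol, that of the trifluoromethyl member by +1.2 kcal/mol; the gap, the trifluoromethyl member's barrier less the 2-furyl member's, goes from -2.4 kcal/mol to -2.3 kcal/mol: a move of 0.1 kcal/mol. For the 299 pairs counted in this class, which 216 reactions make up, 1.0 kcal/mol is the median size of a barrier's move and 0.1 kcal/mol that of a gap's; eight of ten gaps move by 0.2 kcal/mol or less; where the gap is called in electronic energy, in 196 pairs, the order holds in the zero-point-corrected energy in 194, turns in none and is too close to call in 2; this pair is among those counted. With a further pair of the class in view, the gap in electronic energy carries over to the zero-point-corrected energy as it is, within 0.2 kcal/mol in eight cases of ten; the barriers themselves move at least twice as far: 1.0 kcal/mol in the median against 0.1 kcal/mol; these numbers leave aside how near the harmonic treatment comes to the truth. With 0.1 kcal/mol, the move of this pair's gap lies within the allowance of 0.2 kcal/mol; and the order stands: the lower barrier is the trifluoromethyl member's in electronic energy and in the zero-point-corrected energy.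

How often such an estimate holds was counted on some computed cases of the class; for further cases it may hold less often.

B3LYP-D3(BJ)/def2-SVP puts the electronic barriers too low: on the same geometries ωB97M-V/def2-TZVP gives 23.3 kcal/mol for the 2-furyl member and 22.4 kcal/mol for the trifluoromethyl member. By those values the two barriers are too close to rank. With zero-point energy, by the same corrections as above, they become 24.4 kcal/mol for the 2-furyl member and 23.6 kcal/mol for the trifluoromethyl member, so there the two barriers are too close to rank.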